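`N[C:2]1=NC[CH:9]1/[CH:7]=[N:8]/O`

A ring of four atoms at the saddle point, C2, C9, C7 and N8, carries the bond changes of the step `N[C:2]1=NC[CH:9]1/[CH:7]=[N:8]/O>>N[C:2]1=NC[CH:9]=[CH:7][N:8]1O`.

The reactant `N[C:2]1=NC[CH:9]1/[CH:7]=[N:8]/O` has a four-membered ring built from C2, C9, a methylene carbon and a ring nitrogen that is double-bonded to C2. An amino group stands on C2. C9 bears a side chain in which C7 is double-bonded to N8, and N8 carries a hydroxyl group. The product `N[C:2]1=NC[CH:9]=[CH:7][N:8]1O` has a six-membered ring, with C7 and N8 as ring members between C9 and C2. The amino group stays on C2 and the hydroxyl group on N8.

Four changes lead from one structure to the other. N8-C2 forms and C2-C9 breaks. C7-C9 rises to a double bond, and N8-C7 drops to a single bond. The ring of the reactant thus takes up both atoms of the side chain.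

The saddle point of this step and the minima on both sides were optimised at B3LYP-D3(BJ)/def2-SVP in the gas phase. Two further levels, M06-2X/def2-TZVP and ωB97M-V/def2-TZVP, enter as single points on those geometries. What does each of them do to the barrier of this step? How high is that barrier at each of the three levels? And what energy separates the two ends of the path at each?

Barriers are counted from the minimum at the reactant end of the path; unless something else is named they are given in electronic energy, in the gas phase, at B3LYP-D3(BJ)/def2-SVP.

Start with the shifts. For the first single point, in electronic energy in the gas phase, the change from B3LYP-D3(BJ)/def2-SVP to M06-2X/def2-TZVP//B3LYP-D3(BJ)/def2-SVP raises the barrier, counted from the minimum at the reactant end of the path, by 7.0 kcal/mol. For the second single point, in electronic energy in the gas phase, the change from B3LYP-D3(BJ)/def2-SVP to ωB97M-V/def2-TZVP//B3LYP-D3(BJ)/def2-SVP raises the barrier, counted from the minimum at the reactant end of the path, by 6.6 kcal/mol.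

For the height of the saddle point itself, on the geometries optimised at B3LYP-D3(BJ)/def2-SVP, the saddle point's and those of the minima on both sides, the barrier in electronic energy above the minimum at the reactant end of the path in the gas phase comes to 59.8 kcal/mol at B3LYP-D3(BJ)/def2-SVP, 66.8 kcal/mol at M06-2X/def2-TZVP and 66.4 kcal/mol at ωB97M-V/def2-TZVP.

What remains is the energy between the two ends of the path, the four-membered ring of the reactant and the six-membered ring of the product. Between these two minima the calculation finds a reaction energy of -17.7 kcal/mol in electronic energy between the minima at the two ends of the path at B3LYP-D3(BJ)/def2-SVP in the gas phase. The first single point brings a reaction energy of -16.4 kcal/mol in electronic energy between the minima at the two ends of the path at M06-2X/def2-TZVP//B3LYP-D3(BJ)/def2-SVP in the gas phase. The second single point brings a reaction energy of -14.3 kcal/mol in electronic energy between the minima at the two ends of the path at ωB97M-V/def2-TZVP//B3LYP-D3(BJ)/def2-SVP in the gas phase.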